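Let us put the step on the board: `c12ccccc2[n+]([O-])c(C)[c:1](c1C/C=C(/CC/C=C(\C)CCC=C(C)C)C)[O-:6].c1c(ccc(F)c1)[CH2:3][Br:8]>>c1c2c(ccc1)c(C/C=C(/CC/C=C(\C)CCC=C(C)C)C)[c:1](c([n+]2[O-])C)[O:6][CH2:3]c1ccc(F)cc1.[Br-:8]`.

The first thing the forecaster thought was that O6 would attack the benzylic carbon C3 and that bromide would leave in a single step. The forecaster reasoned that the charge on O6 would spread into the ring and, mistakenly, on toward the positive nitrogen and its oxygen, which it cannot reach by resonance because that nitrogen is meta to O6. That oxide was thought to be much weaker than a simple alkoxide. The forecaster assumed a low intrinsic barrier for an anion meeting a neutral halide. It reasoned that the benzylic ring would help by conjugating with the p-type orbital at C3. The forecaster judged that the para fluorine would have little net effect. The forecaster expected the reaction to release energy, since bromide would be a good leaving group and a strong carbon-oxygen bond would form. It reasoned that the stabilised oxide would reduce that driving force. The forecaster pictured a transition state with the carbon-bromine bond stretched and the forming carbon-oxygen bond well beyond its final length. The forecaster concluded with a figure for the barrier and a length for each of the two bonds.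

Now let us read the drawing itself. The substrate bears O6 on the ring carbon C1, with a formal negative charge on that oxygen. One neighbour of C1 carries a methyl group, and the other carries the long chain with its three carbon-carbon double bonds. The ring also holds the positive nitrogen with its own oxygen. The fluorobenzyl bromide bears Br8 on the methylene carbon C3, with fluorine para to that methylene on the ring. O6-C3 forms and C3-Br8 breaks.

The change drawn is a displacement of halide from an alkyl halide by an aryloxide.

OrbMol v2 (a neural network potential) yielded energies and structures. For the board, barriers count from the complex of both partners, as gas-phase electronic energy, save where noted.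

How high is the step? The computation yields a barrier that comes to 14.1 kcal/mol. The blind forecast of 12.0 kcal/mol for the barrier lay 2.1 kcal/mol too low. One starting conformer stands behind the barrier.

Let us turn to the saddle point and its bonds. Wiberg bond orders and charges stem from GFN2-xTB. We read an O6-C3 bond order of 0.29 in the transition state, next to a C3-Br8 bond order of 0.47 and a C1-O6 bond order of 1.29. The angle at C3 comes next, with O6-C3-Br8 at 166° at the saddle point.

Then the lengths. For C3-Br8 we have C3-Br8 measuring 1.97 Å at the reactant end of the path and then C3-Br8 measuring 2.47 Å in the transition structure. The forecast of 2.38 Å for C3-Br8 ended up 0.09 Å too short. For O6-C3 the board shows O6-C3 of length 1.47 Å at the product end of the path and then O6-C3 measuring 2.06 Å at the saddle point. The forecast of 2.02 Å for O6-C3 turned out 0.04 Å too short. The potential mimics ωB97M-V with def2-TZVPD.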